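Trust only the drawing to begin with: `C[C:8](C)=[O+:7][O-:3].CCC(CC)[SH:2]>>CCC(CC)[S:2][C:8](C)(C)[O:7][OH:3]`. On the left, C8 carries two methyl groups and is drawn double to O7, which bears the positive formal charge; O7 is joined to O3, a terminal oxygen with the negative formal charge. In the thiol, S2 carries H2 and a secondary carbon with two ethyl groups on it. On the right, S2 is bonded to C8, which keeps both methyl groups, and the former H2 stands on O3, which stays joined to O7. Read off the two sides, C8-S2 forms, O3-H2 forms, S2-H2 breaks, and C8-O7 drops to a single bond. So two bonds form and one breaks, and H2 moves from S2 to O3.

The step drawn here, read from left to right, is an addition of the S-H bond of a single thiol molecule across a carbonyl oxide, computed in the gas phase.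

A drawing leaves distances and energies open, and those are what a sceptic asks for. Unless something else is named, an energy here is an electronic energy at B3LYP-D3(BJ)/def2-SVP in the gas phase and a barrier is counted from the complex of the two partners. As for the bonds, by bond order is meant the Wiberg bond order in the IAO basis, by charge the IAO charge.

Take the four atoms at issue, C8, S2, H2 and O3. How far does S2 stand from C8, and how far does H2 stand from each of its two neighbours? 26% of the way along the stretch of the path in which the bonds change, the electronic energy at B3LYP-D3(BJ)/def2-SVP in the gas phase lies 2.6 kcal/mol above the complex of the two partners; C8-S2 measures 2.71 Å (bond order 0.19), O3-H2 measures 1.66 Å (0.17), S2-H2 measures 1.42 Å (0.80).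

Where does the transition state lie? The transition state lies at 32% of the stretch of the path in which the bonds change. How high does it stand? The calculation gives a 2.8 kcal/mol barrier in electronic energy above the complex of the two partners at B3LYP-D3(BJ)/def2-SVP in the gas phase. A second level sets beside it a 5.2 kcal/mol barrier in electronic energy above the complex of the two partners at ωB97M-V/def2-TZVP//B3LYP-D3(BJ)/def2-SVP in the gas phase. Is the transition state early or late? Judged by how far the bond changes have come at the transition state, 23% on average (under 40% early, over 60% late), the transition state is early; the per cent of the stretch says where it lies on the way, which is another measure.

Now H2, drawn on S2 at the left and on O3 at the right. Do S2-H2 and O3-H2 change together or one after the other? Along the path O3-H2 and S2-H2 change together. Are the two equally far along at the transition state, or is one in front? At the transition state, O3-H2 and S2-H2 are about equally far along. And where does each of the three drawn bonds reach the midpoint of its change? C8-S2 reaches half of its change at 44% of the stretch of the path in which the bonds change; O3-H2 reaches half of its change at 40% of that stretch; S2-H2 reaches half of its change at 41% of that stretch. Along the path the bonds change in one stage.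

Back to C8 and S2, the pair with the new bond between them. What do C8-S2, O3-H2 and S2-H2 look like past the saddle point? 74% of the way along the stretch of the path in which the bonds change, the electronic energy at B3LYP-D3(BJ)/def2-SVP in the gas phase lies 16.2 kcal/mol below the complex of the two partners; C8-S2 measures 2.26 Å (bond order 0.74), O3-H2 measures 1.00 Å (0.73), S2-H2 measures 2.06 Å (0.16). Careful, though: the point at 74% of that stretch is not the path's end: its energy stands 13.0 kcal/mol above the minimum at the product end of the path. The step comes with a reaction energy that comes to -29.2 kcal/mol in electronic energy between the minima at the two ends of the path at B3LYP-D3(BJ)/def2-SVP in the gas phase.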